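`C/[CH:5]=[CH:4]/[CH:3]=[CH:6]/CO.FC(F)(F)[CH:7]=[O:9]>>C[C@@H:5]1[CH:4]=[CH:3][C@H:6](CO)[O:9][C@H:7]1C(F)(F)F`

`CO/[CH:6]=[CH:3]/[CH:4]=[CH:5]/C.FC(F)(F)[CH:7]=[O:9]>>CO[C@@H:6]1[CH:3]=[CH:4][C@H:5](C)[C@@H:7](C(F)(F)F)[O:9]1`

As drawn, from left to right, either reaction is a hetero-Diels-Alder reaction of a diene with a heterodienophile.

In both reactions the heterodienophile is trifluoroacetaldehyde, with a carbon-oxygen double bond between C7 and O9 and a trifluoromethyl group on C7. In both, the diene is an open chain of four carbons, C5, C4, C3 and C6, with double bonds at C5-C4 and C3-C6 and a methyl group on C5. For the hydroxymethyl member and the methoxy member alike, two new bonds form: C5-C7 and C6-O9. C5-C4, C3-C6 and C7-O9 each drops to a single bond, and C4-C3 rises to a double bond. The one group that is changed sits on C6, an atom that receives a new bond: the hydroxymethyl member carries a hydroxymethyl group there, joined through its carbon, and the methoxy member carries a methoxy group, joined through its oxygen. Each product is a six-membered ring of five carbons and one oxygen, with O9 between C6 and C7. The methyl group remains on C5 and the trifluoromethyl group on C7. In the product of the methoxy member, C6 holds two oxygens, O9 and that of the methoxy group; in the product of the hydroxymethyl member, C6 holds O9 and the carbon of the hydroxymethyl group.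

No structure is optimised anew for either level: the geometries are those of B3LYP-D3(BJ)/def2-SVP; a barrier means, for both members, the height above the separated molecules; at 1.0 kcal/mol or less a gap counts as too close to call; every barrier below is an electronic energy in the gas phase. Each member's transition state is the exo one; the endo paths are not compared here.

The barriers at B3LYP-D3(BJ)/def2-SVP are 7.3 kcal/mol for the hydroxymethyl member and 5.1 kcal/mol for the methoxy member: the two lie 2.2 kcal/mol apart, and the methoxy member has the lower barrier.

At ωB97M-V/def2-TZVP, the hydroxymethyl member has a barrier of 15.2 kcal/mol and the methoxy member one of 11.9 kcal/mol, a gap of 3.3 kcal/mol with the methoxy member as the lower.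

Going from B3LYP-D3(BJ)/def2-SVP to ωB97M-V/def2-TZVP, the barrier of the hydroxymethyl member moves by +7.9 kcal/mol, that of the methoxy member by +6.8 kcal/mol; the methoxy member's barrier less the hydroxymethyl member's makes a gap of -2.2 kcal/mol before the change and of -3.3 kcal/mol after, a move of 1.1 kcal/mol.

Among 509 counted pairs that 516 reactions of the class form, the same change of level moves a barrier by 5.1 kcal/mol in the median and a pair's gap by 0.5 kcal/mol, sizes without sign; eight of ten gaps move by 0.9 kcal/mol or less; counted over the 357 pairs whose gap is called at B3LYP-D3(BJ)/def2-SVP: the same order at ωB97M-V/def2-TZVP in 331, the other order in 1, too close to call in 25; this pair is one of those counted.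

With a further pair of the class in view, take the gap at B3LYP-D3(BJ)/def2-SVP as the estimate of the gap at ωB97M-V/def2-TZVP, usually to within 0.9 kcal/mol; the barriers themselves move at least twice as far: 5.1 kcal/mol in the median against 0.5 kcal/mol; the 0.9 kcal/mol comes from the spread of the gaps' moves and says nothing of the error of either level.

For this pair the gap's move is 1.1 kcal/mol: beyond the 0.9 kcal/mol that covers eight cases of ten; the pair's order holds: the methoxy member has the lower barrier at B3LYP-D3(BJ)/def2-SVP and at ωB97M-V/def2-TZVP.

How often such an estimate holds was counted on some computed cases of the class; for further cases it may hold less often.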